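`C[C:8]1=[CH:7][C:6](=O)[C@:2]1(C)C1CC1`

In this step C6-C2 breaks, C6-C7 rises to a double bond, C8-C2 rises to a double bond, and C7-C8 drops to a single bond. That is one bond broken and three bonds changing order; nothing joins two atoms that were unbonded. The whole reaction, labelled: `C[C:8]1=[CH:7][C:6](=O)[C@:2]1(C)C1CC1>>C/[C:8]([CH:7]=[C:6]=O)=[C:2](\C)C1CC1`.

The starting material is `CC1=CC(=O)[C@]1(C)C1CC1`, with labels `C[C:8]1=[CH:7][C:6](=O)[C@:2]1(C)C1CC1`. It is a ketone built on a ring of four carbons, with one double bond in the ring. Going round the ring: C6 is the carbonyl carbon, C7 carries one hydrogen and sits between C6 and C8, C8 carries a methyl group, and C2 closes the ring through its bonds to C8 and C6. C2 is a quaternary centre: besides its two ring bonds it holds a methyl group and a cyclopropyl group, which makes four different neighbours, and the drawn structure gives it a defined configuration. The carbonyl carbon C6 is therefore bonded directly to that quaternary carbon.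

The product is `C/C(C=C=O)=C(\C)C1CC1`, with labels `C/[C:8]([CH:7]=[C:6]=O)=[C:2](\C)C1CC1`. It is an open chain, a ketene, and its four former ring carbons now run C6, C7, C8, C2 in a line. C6 keeps its oxygen and is the central carbon of the ketene unit, doubly bonded to both the oxygen and C7. C7 keeps its hydrogen, and C8 keeps its methyl group. C2 keeps its methyl and cyclopropyl groups and is now an alkene carbon with three neighbours, so the stereocentre of the reactant is gone. The cyclopropyl ring stays closed. The double bond between C8 and C2 is stereogenic: as drawn, the two methyl groups stand on the same side of it, and the ketene arm on C8 shares the other side with the cyclopropyl group on C2.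

This reaction's class has a card, which rests on 35 reactions of our own computing; each is, as drawn, an electrocyclic ring opening of a cyclobutenone to a vinylketene, and has a path that joins its two ends; all of them are computed here along the path that forms the new stereogenic double bond in the (Z) form, start from a cyclobutenone with a group at position 4, and have an alkyl group as their varied group. At ωB97M-V/def2-TZVP//B3LYP-D3(BJ)/def2-SVP in the gas phase, all energies are electronic; a barrier counts from the minimum at the reactant end of the path. From 25.5 kcal/mol to 37.3 kcal/mol run the middle eight tenths of the card's barriers; the median of all is 31.8 kcal/mol. Tried on its own members, each left out in turn, the median of the others misses the calculated barrier by 3.9 kcal/mol on the mean; 34% of these estimates lie within two kcal/mol. This reaction's own estimate, made without it, is 32.0 kcal/mol. The calculation gives a barrier of 31.4 kcal/mol. That lies inside the span of the card's middle eight tenths. The estimate missed by 0.6 kcal/mol, too high; that is smaller than the card's mean error of 3.9 kcal/mol. At the saddle point, C6-C2: between 2.10 Å and 2.17 Å in eight of ten of the card's reactions, 2.12 Å by the card's estimate, 2.12 Å in the calculation. Judged by how far the bond changes have come, the transition state is central.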